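`C=CC[N+:6](=[CH2:3])[O-:2].C[C:1](C(F)(F)F)=[CH2:8]`

Let us start with the ring of five atoms in which the bonds change: C3, N6 and O2 come from `C=CC[N+:6](=[CH2:3])[O-:2]`, and C1 and C8 come from `C[C:1](C(F)(F)F)=[CH2:8]`. Look at what each end carries. C1 bears the methyl group and the trifluoromethyl group, and C8 is a methylene end. C3 is a methylene end too, and N6 bears the allyl group. Two new bonds close the ring, one from C3 and one from O2, and the alkene offers each of them a choice of carbon.

We draw the two pairings. In one, C3 takes C8 and O2 takes C1, and we call this the oxygen side, with the substituted carbon at oxygen. C3-C8 forms and O2-C1 forms. We write it out as `C=CC[N+:6](=[CH2:3])[O-:2].C[C:1](C(F)(F)F)=[CH2:8]>>C=CC[N:6]1[CH2:3][CH2:8][C@@:1](C)(C(F)(F)F)[O:2]1`. In the other, C3 takes C1 and O2 takes C8, and we call this the carbon side. C3-C1 forms and O2-C8 forms. We write that one as `C=CC[N+:6](=[CH2:3])[O-:2].C[C:1](C(F)(F)F)=[CH2:8]>>C=CC[N:6]1[CH2:3][C@@:1](C)(C(F)(F)F)[CH2:8][O:2]1`. On every path C3-N6 drops to a single bond, and C1-C8 drops to a single bond. In the drawn products of the oxygen side, the ring runs N6, C3, C8, C1, O2. On the carbon side, it runs N6, C3, C1, C8, O2.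

Each pairing comes as an endo and an exo transition state. That gives four paths: the endo substituted carbon at oxygen path to `C=CCN1CC[C@@](C)(C(F)(F)F)O1`, the exo substituted carbon at carbon path to `C=CCN1C[C@@](C)(C(F)(F)F)CO1`, the exo substituted carbon at oxygen path to `C=CCN1CC[C@](C)(C(F)(F)F)O1`, and the endo substituted carbon at carbon path to `C=CCN1C[C@](C)(C(F)(F)F)CO1`. The endo and exo products of each pairing are drawn as mirror images, but the hand drawn is arbitrary: each path gives both enantiomers equally. Endo and exo go by the alkene's methyl group here, and not by its trifluoromethyl group. What do we want to ask of them? How long are the two new bonds at each transition state? How high is each barrier? Where do the four differ?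

A word on terms before we go on: by bond order is meant the Wiberg bond order in the IAO basis, by charge the IAO charge, at B3LYP-D3(BJ)/def2-SVP.

We begin on the oxygen side with the endo form, where the optimised structure has lengths of 2.15 Å for C3-C8 and 2.15 Å for O2-C1 at the transition state of the endo substituted carbon at oxygen path. Now we cross to the carbon side and its exo form, with lengths of 2.21 Å for C3-C1 and 2.03 Å for O2-C8 at the transition state of the exo substituted carbon at carbon path. Back on the oxygen side, the exo form has lengths of 2.15 Å for C3-C8 and 2.17 Å for O2-C1 at the transition state of the exo substituted carbon at oxygen path. The carbon side in its endo form comes with lengths of 2.16 Å for C3-C1 and 2.04 Å for O2-C8 at the transition state of the endo substituted carbon at carbon path.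

How high is each of these saddle points? All four paths leave from the same two molecules. We fix the convention on the board: the level is ωB97M-V/def2-TZVP//B3LYP-D3(BJ)/def2-SVP in the gas phase and the energies are given in electronic energy, unless something else is named; a barrier is counted from the separated molecules. We write up the four barriers, in rising order of the barrier in electronic energy above the separated molecules at ωB97M-V/def2-TZVP//B3LYP-D3(BJ)/def2-SVP in the gas phase: the exo substituted carbon at oxygen path, 9.0 kcal/mol; the exo substituted carbon at carbon path, 11.1 kcal/mol; the endo substituted carbon at oxygen path, 12.4 kcal/mol, and the endo substituted carbon at carbon path, 12.9 kcal/mol, about the same. Set the two exo forms side by side: the barrier in electronic energy above the separated molecules at ωB97M-V/def2-TZVP//B3LYP-D3(BJ)/def2-SVP in the gas phase of the exo substituted carbon at oxygen path lies 2.1 kcal/mol below that of the exo substituted carbon at carbon path. The exo substituted carbon at oxygen path is favoured over the exo substituted carbon at carbon path, of the paths computed.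

What sets the transition states apart? We can ask how far along each one stands. The transition state of the endo substituted carbon at oxygen path is early, and the transition state of the exo substituted carbon at carbon path is early. The transition state of the exo substituted carbon at oxygen path is early, and the transition state of the endo substituted carbon at carbon path is central. How do the two new bonds stand on the carbon side? At the transition state of the exo substituted carbon at carbon path, O2-C8 and C3-C1 are about equally far along, and O2-C8 and C3-C1 are about equally far along at the transition state of the endo substituted carbon at carbon path.

Next we look at O2, the atom with the formal negative charge in `C=CC[N+:6](=[CH2:3])[O-:2]`. The optimised structures have -0.43 e on O2 at the transition state of the endo substituted carbon at oxygen path and -0.40 e on O2 at the transition state of the exo substituted carbon at carbon path. The other two have -0.44 e on O2 at the transition state of the exo substituted carbon at oxygen path and -0.41 e on O2 at the transition state of the endo substituted carbon at carbon path. Does the charge on O2 go along with the barrier here?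

Among the four paths, in two of the three pairs that differ in both, the lower barrier in electronic energy above the separated molecules at ωB97M-V/def2-TZVP//B3LYP-D3(BJ)/def2-SVP in the gas phase goes with the more negative charge on O2 at the transition state, in the other one with the less negative: the two do not go one way together; in two further pairs the barrier differs though that charge does not.

Now the reaction energies. Ring closure on the four paths comes out, in rising order of the reaction energy in electronic energy between the separate, relaxed molecules of the two sides at ωB97M-V/def2-TZVP//B3LYP-D3(BJ)/def2-SVP in the gas phase: the endo substituted carbon at oxygen path, -38.0 kcal/mol, and the exo substituted carbon at oxygen path, -38.0 kcal/mol, about the same; the exo substituted carbon at carbon path, -35.1 kcal/mol, and the endo substituted carbon at carbon path, -34.8 kcal/mol, about the same. The small gap between the mirror-image products on the carbon side can only come from the conformers computed. Does the reaction energy go along with the barrier here?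

Among the four paths, in two of the three pairs that differ in both, the lower barrier in electronic energy above the separated molecules at ωB97M-V/def2-TZVP//B3LYP-D3(BJ)/def2-SVP in the gas phase goes with the lower reaction energy between the separate, relaxed molecules of the two sides, in the other one with the higher: the two do not go one way together; in two further pairs the barrier differs though the reaction energy does not.

Two further numbers go on the board. The exo form on the oxygen side has a barrier of 2.7 kcal/mol in electronic energy above the separated molecules at B3LYP-D3(BJ)/def2-SVP in the gas phase on the exo substituted carbon at oxygen path. The exo form on the carbon side has a barrier of 5.5 kcal/mol in electronic energy above the separated molecules at B3LYP-D3(BJ)/def2-SVP in the gas phase on the exo substituted carbon at carbon path.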